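The bonds to be made can be read off the drawn step, `Br[C:5]([CH:2]=[CH2:7])=[CH2:9].c1cc(C[CH:3]=[O:1])ccn1>>Br[C:5]1=[CH:2][CH2:7][O:1][C@H:3](Cc2ccncc2)[CH2:9]1`. C9-C3 forms, joining a terminal methylene carbon of the diene to the aldehyde carbon, and C7-O1 forms, joining the other terminal carbon to the aldehyde oxygen. The drawing shows no bond that breaks. Around the two new bonds the drawn bonding shifts: C9-C5 drops to a single bond, C2-C7 drops to a single bond, C3-O1 drops to a single bond, and C5-C2 rises to a double bond. Bromine stays on C5. The product has a ring of six atoms as drawn, running C5, C2, C7, O1, C3 and C9, and C3 is drawn there as a stereocentre carrying the side chain of the aldehyde.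

As drawn, from left to right, this step is a hetero-Diels-Alder reaction of a diene with a heterodienophile.

At the saddle point the reacting atoms form a ring of six atoms, and the approach is endo. This saddle point and the minima on both sides were optimised at B3LYP-D3(BJ)/def2-SVP in the gas phase, and each other level here is a single point on those geometries. What does each of those levels do to the barrier of this one step? How high is the barrier at each?

What follows is electronic energy at B3LYP-D3(BJ)/def2-SVP in the gas phase, with each barrier counted from the separated molecules, wherever nothing else is named. For the first single point, from B3LYP-D3(BJ)/def2-SVP to B3LYP/6-31G(d)//B3LYP-D3(BJ)/def2-SVP the barrier, counted from the separated molecules, rises by 8.9 kcal/mol; both barriers are in electronic energy in the gas phase. For the second single point, from B3LYP-D3(BJ)/def2-SVP to ωB97X-D/def2-TZVP//B3LYP-D3(BJ)/def2-SVP the barrier, counted from the separated molecules, rises by 7.0 kcal/mol; both barriers are in electronic energy in the gas phase. As for the height of the saddle point itself, the barrier in electronic energy above the separated molecules in the gas phase, always with the saddle point and the minima on both sides as optimised at B3LYP-D3(BJ)/def2-SVP, comes to 16.9 kcal/mol at B3LYP-D3(BJ)/def2-SVP, 25.8 kcal/mol at B3LYP/6-31G(d) and 23.9 kcal/mol at ωB97X-D/def2-TZVP.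

Now the energy of the whole step, from one side of the drawn reaction to the other. The calculation gives a reaction energy of -30.4 kcal/mol in electronic energy between the separate, relaxed molecules of the two sides at B3LYP-D3(BJ)/def2-SVP in the gas phase. Beside it stands a reaction energy of -24.4 kcal/mol in electronic energy between the separate, relaxed molecules of the two sides at B3LYP/6-31G(d)//B3LYP-D3(BJ)/def2-SVP in the gas phase. The last of the three is a reaction energy of -29.4 kcal/mol in electronic energy between the separate, relaxed molecules of the two sides at ωB97X-D/def2-TZVP//B3LYP-D3(BJ)/def2-SVP in the gas phase.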